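The forecaster could see two drawn reactants and one drawn product, the list of bonds that change, and nothing that a calculation gives: no length, no bond order, no energy. The reactants are `C[C:9](C)=[C:3]=O` and `C[C:6](N)=[O:1]`; the product is `C[C:6]1(N)[O:1][C:3](=O)[C:9]1(C)C`.

What do the drawings alone say? C3 is the middle carbon of the cumulated system, and C9 beside it bears two methyl groups. C6 is the carbonyl carbon of the other reactant, with a methyl group and an amino group on it, and O1 is its oxygen. C6-C9 forms and O1-C3 forms. C9-C3 drops to a single bond, and C6-O1 drops to a single bond. The product is a four-membered lactone with the amino group on a ring carbon.

How did the forecaster picture the saddle point? The forecaster reasoned that O1 is a good nucleophile because the amino group donates toward it. It expected the bond from O1 to C3 to be almost complete at the transition state. The forecaster thought that the same donation makes C6 a poor electrophile. It reasoned that joining C6 to C9 gives up the stabilisation of the amide and brings two fully substituted carbons against each other. The ring-closing bond was therefore expected to be the hard part and to remain long.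

What did it expect for the height? The forecaster assumed a range typical of uncatalysed additions of this kind as its base. It argued that the cost on the amide side and the load of substituents would push the barrier up, while it thought that the nucleophilic oxygen and the attraction between the partners would pull it down somewhat. The forecaster judged the energy balance to be roughly even. With one bond almost made and the other partly made, it concluded that the transition state should be late.

The RGD1 data set reports no path followed from this saddle point at a DFT level; it assigned the saddle point to this reaction with a trained classifier. The saddle point and the energies are the set's: electronic energies at B3LYP-D3/TZVP in the gas phase, each side as the set optimised it, each molecule on its own. Ours, at B3LYP-D3(BJ)/def2-SVP on the set's geometries, are the bond orders (Wiberg, IAO basis) and the IAO charges.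

How long are the two new bonds at the saddle point, where the reacting atoms form a ring of four? The optimised structure has O1-C3 measuring 1.57 Å at the transition state. On this oxygen-carbon contact: the forecast of 1.50 Å for O1-C3 is 0.07 Å shorter than the calculated value and counts as a hit. The other side of the ring shows C6-C9 measuring 2.40 Å. The forecast of 2.15 Å for C6-C9 is 0.25 Å shorter than the calculated value.

How high is the climb? The calculation finds a barrier above the separate reactants that comes to 26.6 kcal/mol. For the height, the blind forecast of 33.0 kcal/mol for the barrier lies 6.4 kcal/mol over the calculated value. The balance between the two sides comes out as a reaction energy of -11.5 kcal/mol. At this level, measured from the separate reactants, the reaction is more downhill than the roughly even balance that the forecaster expected. The way back has a 38.1 kcal/mol reverse barrier above the product.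

How far has each bond come? In bond order, O1-C3 has made 63% of its change in bond order at the transition state, and C6-C9 has made 28% of its change in bond order. The two shares can be averaged: on average the two forming bonds stand at 45% of their change in bond order. As to where the saddle point stands between the two sides, the blind forecast that the transition state would be late does not hold: the saddle point is central.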